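`C1CC1[CH2:9][OH:5].COC[C:1](C)=[O:8]>>C1CC1[CH:9]=[O:5].COC[C@@H:1](C)[OH:8]`

`COC[CH2:9][OH:5].COC[C:1](C)=[O:8]>>COC[CH:9]=[O:5].COC[C@@H:1](C)[OH:8]`

As drawn, from left to right, either reaction is an uncatalysed transfer of two hydrogens from an alcohol to a carbonyl group.

One group on C9 is all that separates the two structures: the cyclopropyl member carries a three-membered carbon ring there, and the methoxymethyl member carries a methylene joined to a methoxy oxygen. That group sits directly on C9, an atom that loses a bond in the reaction. Each alcohol is a primary one: besides the varied group, C9 holds H9 and the hydroxyl group made up of O5 and H5. The partner is the same ketone in both members, with C1 as its carbonyl carbon and O8 as its carbonyl oxygen; C1 also bears a methyl group and a methoxymethyl group. Two bonds form, H9-C1 and H5-O8, and two break, H9-C9 and O5-H5. C9-O5 rises to a double bond, and C1-O8 drops to a single bond. The starting alcohol becomes an aldehyde that keeps the varied group on C9. The ketone becomes a secondary alcohol in both members, and C1 ends up with four different groups: the former H9, the hydroxyl oxygen O8, the methyl group and the methoxymethyl group.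

All barriers here are electronic energies in the gas phase; gaps of 1.0 kcal/mol or less are left uncalled; each structure is the one optimised at B3LYP-D3(BJ)/def2-SVP, whatever the level of its energy; either member's barrier starts from the separated molecules.

The barriers at B3LYP-D3(BJ)/def2-SVP are 18.7 kcal/mol for the cyclopropyl member and 22.2 kcal/mol for the methoxymethyl member; the gap is 3.5 kcal/mol, and the lower barrier is the cyclopropyl member's.

The cyclopropyl member comes to a barrier of 24.3 kcal/mol at B3LYP-D3(BJ)/def2-TZVP, the methoxymethyl member to one of 28.2 kcal/mol: the two lie 3.9 kcal/mol apart, and the cyclopropyl member has the lower barrier.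

Going from B3LYP-D3(BJ)/def2-SVP to B3LYP-D3(BJ)/def2-TZVP, the barrier of the cyclopropyl member moves by +5.6 kcal/mol, that of the methoxymethyl member by +6.0 kcal/mol; the gap, the methoxymethyl member's barrier less the cyclopropyl member's, goes from +3.5 kcal/mol to +3.9 kcal/mol: a move of 0.4 kcal/mol.

Taking the counted pairs of the class together, 250 pairs of 226 reactions, barriers move by 5.5 kcal/mol in the median, gaps by 0.4 kcal/mol, each taken without its sign; in eight of ten pairs the gap moves by 0.8 kcal/mol at most; counted over the 136 pairs whose gap is called at B3LYP-D3(BJ)/def2-SVP: the same order at B3LYP-D3(BJ)/def2-TZVP in 104, the other order in none, too close to call in 32; this pair is among those counted.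

Turning to a further pair of the class, what the gap is at B3LYP-D3(BJ)/def2-SVP serves as the estimate at B3LYP-D3(BJ)/def2-TZVP, and eight of ten stay within 0.8 kcal/mol of that; a single barrier is another matter: its median move, 5.5 kcal/mol, is at least twice the gap's, 0.4 kcal/mol; what is counted is what the change of level does to a pair's gap, not the error of either level.

This pair's own move of the gap, 0.4 kcal/mol, lies within the 0.8 kcal/mol that covers eight cases of ten; the pair's order holds: the cyclopropyl member has the lower barrier at B3LYP-D3(BJ)/def2-SVP and at B3LYP-D3(BJ)/def2-TZVP.

How often such an estimate holds was counted on some computed cases of the class; for further cases it may hold less often.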